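The question is how high the barrier of this step lies, and how that number depends on the kind of energy and on the starting point of the count. In `CC(=O)[C:6](C)=[N+:7]=[N-:2].CCC[C:5]#[C:1]C>>CCC[C:5]1=[C:1](C)[N:2]=[N:7][C@:6]1(C)C(C)=O`, C6 bears a methyl group and an acetyl group and is bonded to N7, and N2 is the terminal nitrogen. On the triple bond, C5 bears a propyl group and C1 a methyl group. As drawn, from left to right, this step is a 1,3-dipolar cycloaddition of a diazo compound to an alkyne. C6-C5 and N2-C1 are the bonds that form, and they close a ring of five atoms. In the product, C6 is bonded to N7, C5, the methyl group and the acetyl group.

The forecaster reasoned that the acetyl group would stabilize the diazo unit and make the dipole less nucleophilic. It reasoned that bending this dipole for the ring closure would then cost more. An alkyne with no activating group was expected to have high frontier orbitals poorly matched to such a dipole. The forecaster concluded that both effects would push the electronic barrier up. For the reaction energy the forecaster reasoned that two new sigma bonds in place of two pi bonds should release energy. It expected the lost conjugation between the acetyl group and the diazo unit and the closure of the ring to stand against that gain.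

The setting, unless another is named: electronic energy, ωB97M-V/def2-TZVP//B3LYP-D3(BJ)/def2-SVP, the gas phase, with a barrier measured from the separated molecules. The calculation finds a barrier of 18.1 kcal/mol at ωB97M-V/def2-TZVP//B3LYP-D3(BJ)/def2-SVP in the gas phase, in electronic energy, above the separated molecules. The blind forecast of 26.0 kcal/mol for the barrier in electronic energy above the separated molecules at ωB97M-V/def2-TZVP//B3LYP-D3(BJ)/def2-SVP in the gas phase proved 7.9 kcal/mol too high.

The same saddle point can now be priced in other kinds of energy. Zero-point energy is the vibrational energy that a molecule keeps even in its lowest vibrational state. With this term the climb comes to a barrier of 19.1 kcal/mol at ωB97M-V/def2-TZVP//B3LYP-D3(BJ)/def2-SVP in the gas phase, in electronic energy with zero-point energy, above the separated molecules. Enthalpy brings a barrier of 18.5 kcal/mol at ωB97M-V/def2-TZVP//B3LYP-D3(BJ)/def2-SVP in the gas phase, in enthalpy, above the separated molecules. The next kind is free energy, with a barrier of 33.1 kcal/mol at ωB97M-V/def2-TZVP//B3LYP-D3(BJ)/def2-SVP in the gas phase, in free energy (harmonic, 1 atm), above the separated molecules. The barrier, counted from the separated molecules, rises by 15.0 kcal/mol when free energy (harmonic, 1 atm) takes the place of electronic energy at B3LYP-D3(BJ)/def2-SVP in the gas phase. The treatment of the low modes brings a barrier of 33.3 kcal/mol at ωB97M-V/def2-TZVP//B3LYP-D3(BJ)/def2-SVP in the gas phase, in free energy (low modes after Grimme, 1 atm), above the separated molecules. A change of standard state brings a barrier of 31.4 kcal/mol at ωB97M-V/def2-TZVP//B3LYP-D3(BJ)/def2-SVP in the gas phase, in free energy (low modes after Grimme, 1 M), above the separated molecules.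

The starting point is the second choice. A second zero brings a barrier of 24.9 kcal/mol at ωB97M-V/def2-TZVP//B3LYP-D3(BJ)/def2-SVP in the gas phase, in electronic energy, above the complex of the two partners. In free energy it brings a barrier of 26.2 kcal/mol at ωB97M-V/def2-TZVP//B3LYP-D3(BJ)/def2-SVP in the gas phase, in free energy (low modes after Grimme, 1 atm), above the complex of the two partners.

The path ends at the ring `CCCC1=C(C)N=N[C@]1(C)C(C)=O`. The calculation reports a -43.1 kcal/mol reaction energy at ωB97M-V/def2-TZVP//B3LYP-D3(BJ)/def2-SVP in the gas phase, in electronic energy, between the minima at the two ends of the path. The geometry level shows a -37.2 kcal/mol reaction energy at B3LYP-D3(BJ)/def2-SVP in the gas phase, in electronic energy, between the minima at the two ends of the path. The fully separated species show a -50.3 kcal/mol reaction energy at ωB97M-V/def2-TZVP//B3LYP-D3(BJ)/def2-SVP in the gas phase, in electronic energy, between the separate, relaxed molecules of the two sides. The blind forecast of -38.0 kcal/mol for the reaction energy in electronic energy between the separate, relaxed molecules of the two sides at ωB97M-V/def2-TZVP//B3LYP-D3(BJ)/def2-SVP in the gas phase proved 12.3 kcal/mol too high.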